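`CO[CH:3]=[C:7]=O.C1[CH:5]=[CH:6]1`

Which of the bonds C3-C6, C7-C5, C3-C7 and C5-C6 have to be made and which have to be broken in `CO[CH:3]=[C:7]=O.C1[CH:5]=[CH:6]1>>CO[C@H:3]1[C:7](=O)[C@@H:5]2C[C@H:6]12`, and what stands at the reacting atoms?

The step drawn here, read from left to right, is a [2+2] cycloaddition of a ketene with an alkene to a cyclobutanone.

The ketene is `CO[CH:3]=[C:7]=O`, and the alkene is the cyclopropene `[CH:6]1=[CH:5]C1`, a three-membered ring with one methylene group. C3-C6 forms and C7-C5 forms. C3-C7 drops to a single bond, and C5-C6 drops to a single bond. In the ketene, C3 carries a methoxy group and one hydrogen, and C7 carries the doubly bonded oxygen. In the cyclopropene, C5 and C6 each carry one hydrogen and are both joined to the methylene carbon. The product is `CO[C@H:3]1[C:7](=O)[C@@H:5]2C[C@@H:6]21`, a cyclobutanone with a three-membered ring fused onto it. The cyclobutanone ring consists of C3, C7, C5 and C6, with the carbonyl group at C7. The two rings share C5-C6. C3, C5 and C6 are drawn as stereocentres.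

Each reaction energy is taken between the separate, relaxed molecules of the two sides; both levels are run on one set of geometries, from B3LYP-D3(BJ)/def2-SVP; all energies are electronic energies in the gas phase. For this step the calculation gives a reaction energy of -61.7 kcal/mol at M06-2X/def2-TZVP and of -64.3 kcal/mol at ωB97M-V/def2-TZVP: a shift of -2.6 kcal/mol. Within the class, over 85 counted steps, the shift has a median of -2.9 kcal/mol, eight of ten from -3.6 kcal/mol to -2.5 kcal/mol; among those counted, this step lies inside that span. Given a further step of the class, the class's rule gives that step's reaction energy at ωB97M-V/def2-TZVP as the one at M06-2X/def2-TZVP less 2.9 kcal/mol, usually to within 0.7 kcal/mol, as far as that span reaches from the median; the margin tells how well the one level can stand in for the other in this class, not how accurate either is. On this step: -61.7 kcal/mol less 2.9 kcal/mol gives -64.6 kcal/mol, where ωB97M-V/def2-TZVP gives -64.3 kcal/mol; the two values lie 0.3 kcal/mol apart, inside the margin.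

How often such an estimate holds was counted on some computed cases of the class; for further cases it may hold less often.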